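What changes, bond by bond and atom by atom, in the step `O=[C:7]([N:9]=[N+:2]=[N-:3])[C:6]1(C2CCC2)CC1>>[N:3]#[N:2].O=[C:7]=[N:9][C:6]1(C2CCC2)CC1`?

As drawn, from left to right, this step is a Curtius rearrangement.

The bond to make is C6-N9, and the bonds to break are C6-C7 and N9-N2. On the left stands one molecule, the acyl azide `[N-:3]=[N+:2]=[N:9][C:7](=O)[C:6]1(C2CCC2)CC1`. Its carbonyl carbon C7 carries the oxygen, C6 and the azide chain, which is attached through N9. That chain runs from N9 through N2 to N3, with a formal positive charge on N2 and a formal negative charge on N3. C6 is a member of a three-membered ring and also bears a cyclobutyl group, a four-membered ring joined through one of its carbons. On the right stand two molecules. One is dinitrogen `[N:3]#[N:2]`, in which N2 and N3 are joined by a triple bond and carry no formal charges. The other is the isocyanate `O=[C:7]=[N:9][C:6]1(C2CCC2)CC1`. C6 passes from C7 to N9, taking its three-membered ring and its cyclobutyl group with it. C7-N9 rises to a double bond. In this molecule, N9 has C6 and C7 as its two neighbours, and C7 has N9 and the oxygen as its two neighbours.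

The geometries come from B3LYP-D3(BJ)/def2-SVP and stay the same at both levels; by reaction energy is meant the difference between the separate, relaxed molecules of the two sides; the energies are electronic, in the gas phase.

For this step the calculation gives a reaction energy of -41.9 kcal/mol at B3LYP-D3(BJ)/def2-SVP and of -46.3 kcal/mol at B3LYP-D3(BJ)/def2-TZVP: the reaction energy shifts by -4.4 kcal/mol.

Within the class, over 224 counted steps, the median shift is -4.8 kcal/mol and eight of ten fall between -5.4 kcal/mol and -4.5 kcal/mol; this step, one of those counted, lies over that span.

On a further step of the class, its reaction energy at B3LYP-D3(BJ)/def2-SVP less 4.8 kcal/mol stands for the one at B3LYP-D3(BJ)/def2-TZVP, allowing 0.6 kcal/mol, as far as that span reaches from the median; it is the shift's spread that the margin measures: how near either level comes to the true value is another matter.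

On this step: -41.9 kcal/mol less 4.8 kcal/mol gives -46.7 kcal/mol; the value computed at B3LYP-D3(BJ)/def2-TZVP is -46.3 kcal/mol; the two values lie 0.4 kcal/mol apart, inside the margin; a step beyond the span's end nearer the median can still lie inside the margin, which is the span's longer side.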